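Student: What exactly changes between the two sides of this step, `CC(C)O[C:4]1=[CH:3][C:5](C)(C)[S:2][CH:9]=[CH:7]1>>CC(C)O/[C:4]([CH:3]=[C:5](C)C)=[CH:7]/[CH:9]=[S:2]`?

Tutor: One bond has to break, S2-C5, and no bond has to be made between atoms that stand apart in the reactant. As drawn, from left to right, this step is a six-electron ring opening of a 2H-thiopyran, in which the bond from sulfur to the saturated ring carbon breaks, to an open-chain thiocarbonyl compound with a cis middle double bond.

Take the left side of the arrow. The reactant is a six-membered ring of one sulfur and five carbons. Within it, S2 is joined to C5 and to C9, C5 to C3, C3 to C4, C4 to C7, and C7 to C9, with double bonds at C3-C4 and C7-C9. C5 bears two methyl groups and no hydrogen. C4 bears an isopropoxy group through its oxygen, and C3, C7 and C9 carry one hydrogen each.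

Now take the right side. The product has no ring: its chain runs S2, C9, C7, C4, C3, C5, and S2 is bonded to C9 alone. Along that chain, S2-C9 rises to a double bond, C7-C9 drops to a single bond, C4-C7 rises to a double bond, C3-C4 drops to a single bond, and C5-C3 rises to a double bond. The reactant holds two carbon-carbon double bonds; the product holds two carbon-carbon double bonds and one carbon-sulfur double bond.

Electronic energies in the gas phase are used throughout; one set of geometries, optimised at B3LYP-D3(BJ)/def2-SVP, serves both levels; by reaction energy is meant the difference between the reactant and the product, each at its lowest located minimum. This step's reaction energy is 12.4 kcal/mol at M06-2X/def2-TZVP and 13.9 kcal/mol at ωB97M-V/def2-TZVP: a shift of +1.5 kcal/mol. Over 290 counted steps of this class, the shift has its median at +1.4 kcal/mol; +0.8 kcal/mol to +1.7 kcal/mol holds eight of ten; this step is among those counted and lies inside that span. For a further step in this class, add 1.4 kcal/mol to the value at M06-2X/def2-TZVP, and the result estimates its reaction energy at ωB97M-V/def2-TZVP, give or take 0.6 kcal/mol, as far as that span reaches from the median; what the margin covers is the shift's spread among the counted steps, not the error of either level. On this step: 12.4 kcal/mol plus 1.4 kcal/mol gives 13.8 kcal/mol; at ωB97M-V/def2-TZVP the calculation gives 13.9 kcal/mol; 0.1 kcal/mol apart, inside the margin.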